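A: On the left of `COC(=O)[C:1](/[CH:6]=[CH:5]\[CH:9]=[CH:7]\C)=[C:8]=O>>COC(=O)[C:1]1=[CH:6][CH:5]=[CH:9][C@@H:7](C)[C:8]1=O`, C8 is the ketene carbon with its oxygen, C1 beside it carries the ester group, and C7 at the other end of the chain carries a methyl group and one hydrogen.

B: Which bonds change as drawn?

A: C8-C7 forms and closes a six-membered ring of C1, C6, C5, C9, C7 and C8. C1-C6 rises to a double bond, and C5-C9 rises to a double bond. C8-C1 drops to a single bond, C6-C5 drops to a single bond, and C9-C7 drops to a single bond.

B: Where do the groups end up?

A: The methyl group stays on C7, a ring carbon bonded to C8 and C9. C8 keeps its oxygen as a ring ketone, and the ester group stays on C1. The step drawn here, read from left to right, is a six-electron ring closure of a dienylketene to a cyclohexa-2,4-dienone.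

B: How high is the saddle point of this step, how far does that number differ from level to level, and where were the structures found?

A: The saddle point and the minima on both sides were optimised at B3LYP-D3(BJ)/def2-SVP in the gas phase, and each other level is a single point on those structures. Unless something else is named, an energy here is an electronic energy at B3LYP-D3(BJ)/def2-SVP in the gas phase, and a barrier is counted from the reactant at its lowest located minimum. For this step the calculation has a barrier of 9.8 kcal/mol above the reactant at its lowest located minimum, in electronic energy at B3LYP-D3(BJ)/def2-SVP in the gas phase.

B: What comes out when only the basis set is changed?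

A: That single point yields a barrier of 9.2 kcal/mol above the reactant at its lowest located minimum, in electronic energy at B3LYP-D3(BJ)/6-31G(d)//B3LYP-D3(BJ)/def2-SVP in the gas phase.

B: And the two levels that change both functional and basis set?

A: One of them yields a barrier of 9.9 kcal/mol above the reactant at its lowest located minimum, in electronic energy at PBE0-D3(BJ)/def2-TZVP//B3LYP-D3(BJ)/def2-SVP in the gas phase. The other yields a barrier of 12.1 kcal/mol above the reactant at its lowest located minimum, in electronic energy at M06-2X/6-311+G(d,p)//B3LYP-D3(BJ)/def2-SVP in the gas phase.

B: Now the reaction energies, in the same order of levels.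

A: The ring closes with a reaction energy of -17.9 kcal/mol between the reactant and the product, each at its lowest located minimum, in electronic energy at B3LYP-D3(BJ)/def2-SVP in the gas phase. The next single point brings a reaction energy of -18.9 kcal/mol between the reactant and the product, each at its lowest located minimum, in electronic energy at B3LYP-D3(BJ)/6-31G(d)//B3LYP-D3(BJ)/def2-SVP in the gas phase. Then comes a reaction energy of -19.3 kcal/mol between the reactant and the product, each at its lowest located minimum, in electronic energy at PBE0-D3(BJ)/def2-TZVP//B3LYP-D3(BJ)/def2-SVP in the gas phase. The list ends with a reaction energy of -19.0 kcal/mol between the reactant and the product, each at its lowest located minimum, in electronic energy at M06-2X/6-311+G(d,p)//B3LYP-D3(BJ)/def2-SVP in the gas phase.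

B: Back to the barrier. How does each single point stand against the level of the structures?

A: Take the basis set change, where from B3LYP-D3(BJ)/def2-SVP to B3LYP-D3(BJ)/6-31G(d)//B3LYP-D3(BJ)/def2-SVP the barrier, counted from the reactant at its lowest located minimum, moves by 0.6 kcal/mol, which counts as about the same; both barriers are in electronic energy in the gas phase. Next, from B3LYP-D3(BJ)/def2-SVP to PBE0-D3(BJ)/def2-TZVP//B3LYP-D3(BJ)/def2-SVP the barrier, counted from the reactant at its lowest located minimum, moves by 0.1 kcal/mol, which counts as about the same; both barriers are in electronic energy in the gas phase.

B: And the remaining one?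

A: There, from B3LYP-D3(BJ)/def2-SVP to M06-2X/6-311+G(d,p)//B3LYP-D3(BJ)/def2-SVP the barrier, counted from the reactant at its lowest located minimum, rises by 2.3 kcal/mol; both barriers are in electronic energy in the gas phase.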